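`Br[C:2]#[N+:7][O-:3].CC(=O)/[CH:1]=[CH:4]/C(C)C>>CC(=O)[C@@H:1]1[C:2](Br)=[N:7][O:3][C@H:4]1C(C)C`

`Br[C:2]#[N+:7][O-:3].CC(=O)/[CH:1]=[CH:4]/Cl>>CC(=O)[C@H:1]1[C:2](Br)=[N:7][O:3][C@@H:4]1Cl`

Read from left to right, both reactions drawn here are of one class: each is a 1,3-dipolar cycloaddition of a nitrile oxide to an alkene.

Single change between the two drawings: the group on C4 is an isopropyl group in the isopropyl member and a chlorine atom in the chloro member. Everything else is shared. The nitrile oxide in both is the bromo one: a chain of C2, N7 and O3, with bromine on C2, a triple bond C2-N7, positive charge on N7 and negative charge on O3. The alkene has C1 and C4 joined by a trans double bond, with one hydrogen on each of them and an acetyl group on C1.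

Two bonds form, in both members: C2-C1 and O3-C4. The carbon end of the nitrile oxide joins the acetyl-bearing carbon, and its oxygen end joins the carbon with the varied group. No bond breaks. C1-C4 drops to a single bond and C2-N7 drops to a double bond. The varied group sits directly on a reacting atom: C4 is an atom that gains a bond. Products: each is a ring of five atoms, running C1, C2, N7, O3, C4 and back to C1, with bromine still on C2.

No lower barrier is named where the two lie within 1.0 kcal/mol; one set of geometries, from B3LYP-D3(BJ)/def2-SVP, serves both levels; a barrier means, for both members, the height above the separated molecules; the barriers are given in electronic energy, in the gas phase.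

At B3LYP/def2-SVP, the isopropyl member has a barrier of 12.4 kcal/mol and the chloro member one of 13.5 kcal/mol; the gap is 1.1 kcal/mol, and the lower barrier is the isopropyl member's.

At B3LYP-D3(BJ)/def2-SVP the calculation gives 4.2 kcal/mol for the isopropyl member and 5.6 kcal/mol for the chloro member, a gap of 1.4 kcal/mol with the isopropyl member as the lower.

Set against B3LYP/def2-SVP, B3LYP-D3(BJ)/def2-SVP moves the isopropyl member's barrier by -8.2 kcal/mol and the chloro member's by -7.9 kcal/mol; with its sign, as the chloro member's barrier less the isopropyl member's, the gap reads +1.1 kcal/mol and then +1.4 kcal/mol: a move of 0.3 kcal/mol.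

Taking the counted pairs of the class together, 781 pairs of 884 reactions, a single barrier moves by a median of 7.6 kcal/mol, the gap of a pair by a median of 0.5 kcal/mol, signs left aside; eight of ten gaps stay within 1.2 kcal/mol; among the 420 pairs with a called gap at B3LYP/def2-SVP the order is the same at B3LYP-D3(BJ)/def2-SVP for 353, the other way round for 8 and too close to call for 59; the count takes in this pair too.

Should a further pair of this class come up, carry the gap over from B3LYP/def2-SVP to B3LYP-D3(BJ)/def2-SVP unchanged and allow 1.2 kcal/mol, which covers eight cases of ten; the barriers themselves move at least twice as far: 7.6 kcal/mol in the median against 0.5 kcal/mol; how true either level is lies outside these numbers.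

Worked on this pair: a move of 0.3 kcal/mol, within the allowance of 1.2 kcal/mol; the isopropyl member has the lower barrier at B3LYP/def2-SVP and at B3LYP-D3(BJ)/def2-SVP alike: the order holds.

How often such an estimate holds was counted on some computed cases of the class; for further cases it may hold less often.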